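`CO/[CH:6]=[CH:9]/[CH:5]=[CH2:8].CC[C:3]#[C:1]C(=O)C(F)(F)F`

Look at the two molecules before you touch any energy. On the diene, C6 carries a methoxy group and C8 is a bare methylene end, with C9 and C5 between them. On the alkyne, C3 carries an ethyl group, and C1 carries a carbonyl group that bears a trifluoromethyl group.

What joins what? Here is the step as drawn: `CO/[CH:6]=[CH:9]/[CH:5]=[CH2:8].CC[C:3]#[C:1]C(=O)C(F)(F)F>>CC[C:3]1=[C:1](C(=O)C(F)(F)F)[C@@H:6](OC)[CH:9]=[CH:5][CH2:8]1`

C8-C3 forms and C6-C1 forms, and the product has a ring of six carbon atoms with the methoxy group on C6. C5-C9 gains double-bond character, C8-C5 and C9-C6 drop to a single bond, and C3-C1 is drawn as a double bond in the product.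

The step drawn here, read from left to right, is a Diels-Alder reaction with an alkyne as the dienophile.

Turning an acyl group about its bond to the alkyne carbon can give more than one saddle point, and only one of them is given here, so its barrier is not shown to be the lowest; a check of eight reactions of amide, aldehyde, trifluoromethyl ketone and diester alkynes (b3lyp-d3bj with def2-svp, up to five starts each) found two to four, the two lowest about the same in height on six, close on two.

The saddle point and the minima on both sides were optimised at B3LYP-D3(BJ)/def2-SVP, and every other level you meet today is a single point on those geometries. At the saddle point the reacting atoms form a ring of six atoms. How high is this saddle point, and how far does the number differ from level to level? energies are given in electronic energy at B3LYP-D3(BJ)/def2-SVP in the gas phase and a barrier is counted from the separated molecules, unless something else is named.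

You start at the geometry's own level, with a barrier of 5.6 kcal/mol in electronic energy above the separated molecules at B3LYP-D3(BJ)/def2-SVP in the gas phase. What do the other levels give? The first single point comes to a barrier of 11.0 kcal/mol in electronic energy above the separated molecules at M06-2X/6-311+G(d,p)//B3LYP-D3(BJ)/def2-SVP in the gas phase. Next comes a barrier of 5.0 kcal/mol in electronic energy above the separated molecules at PBE0-D3(BJ)/def2-SVP//B3LYP-D3(BJ)/def2-SVP in the gas phase. Give that same functional its other basis set and you have a barrier of 8.4 kcal/mol in electronic energy above the separated molecules at PBE0-D3(BJ)/def2-TZVP//B3LYP-D3(BJ)/def2-SVP in the gas phase.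

And the whole step, from the two molecules to the ring? At the geometry's own level you find a reaction energy that comes to -58.3 kcal/mol in electronic energy between the separate, relaxed molecules of the two sides at B3LYP-D3(BJ)/def2-SVP in the gas phase. The first single point gives a reaction energy that comes to -57.0 kcal/mol in electronic energy between the separate, relaxed molecules of the two sides at M06-2X/6-311+G(d,p)//B3LYP-D3(BJ)/def2-SVP in the gas phase. Next stands a reaction energy that comes to -66.9 kcal/mol in electronic energy between the separate, relaxed molecules of the two sides at PBE0-D3(BJ)/def2-SVP//B3LYP-D3(BJ)/def2-SVP in the gas phase. The last single point gives a reaction energy that comes to -59.2 kcal/mol in electronic energy between the separate, relaxed molecules of the two sides at PBE0-D3(BJ)/def2-TZVP//B3LYP-D3(BJ)/def2-SVP in the gas phase.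

Now set each barrier beside the geometry's own value, in the same order. Take the first single point: from B3LYP-D3(BJ)/def2-SVP to M06-2X/6-311+G(d,p)//B3LYP-D3(BJ)/def2-SVP the barrier, counted from the separated molecules, rises by 5.4 kcal/mol; both barriers are in electronic energy in the gas phase. Then the second: from B3LYP-D3(BJ)/def2-SVP to PBE0-D3(BJ)/def2-SVP//B3LYP-D3(BJ)/def2-SVP the barrier, counted from the separated molecules, moves by 0.6 kcal/mol: the two values count as about the same; both barriers are in electronic energy in the gas phase. And the third: from B3LYP-D3(BJ)/def2-SVP to PBE0-D3(BJ)/def2-TZVP//B3LYP-D3(BJ)/def2-SVP the barrier, counted from the separated molecules, rises by 2.8 kcal/mol; both barriers are in electronic energy in the gas phase.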